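Two bonds have to change in `C/[N:7]=[CH:3]/[CH:8]=[C:1](/CC#N)[O:6][C:9](C)=O>>C[N:7](/[CH:3]=[CH:8]\[C:1](CC#N)=[O:6])[C:9](C)=O`: N7-C9 is made and O6-C9 is broken. As drawn, from left to right, this step is a 1,5-shift of an acyl group from oxygen to nitrogen.

What is the molecule on the left? An open chain runs from O6 through C1, C8 and C3 to N7. N7 carries a methyl group and is double-bonded to C3. C3 and C8 carry one hydrogen each, and C8 is double-bonded to C1. C1 bears a cyanomethyl group as well as O6. O6 carries the acetyl group through C9, whose other neighbours are a methyl carbon and a carbonyl oxygen.

What is the molecule on the right? The acetyl group stands on N7, and C9 has passed from O6 to N7. N7 now has three carbon neighbours: its methyl carbon, C3 and C9. C1 is a ketone carbon between C8 and the cyanomethyl group, with O6 as its carbonyl oxygen.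

What becomes of the bonds along the chain? C3-C8 rises to a double bond, and C1-O6 rises to a double bond. N7-C3 drops to a single bond, and C8-C1 drops to a single bond.

Each reaction energy is taken between the reactant and the product, each at its lowest located minimum; all energies are electronic energies in the gas phase; only the level of the energy changes: the geometries are those of B3LYP-D3(BJ)/def2-SVP. For this step the calculation gives a reaction energy of -10.8 kcal/mol at B3LYP/def2-SVP and of -12.5 kcal/mol at B3LYP-D3(BJ)/def2-SVP; the shift is -1.7 kcal/mol. Among the 156 steps counted for this class, the median shift is -2.9 kcal/mol, with eight of ten between -5.6 kcal/mol and -1.0 kcal/mol; this step is among those counted and lies inside that span. With a further step of this class in hand, its reaction energy at B3LYP/def2-SVP less 2.9 kcal/mol stands for the one at B3LYP-D3(BJ)/def2-SVP, give or take 2.7 kcal/mol, that span's farthest reach from its median; the margin is on the shift between the two levels alone, not on how accurate either level is. On this step: -10.8 kcal/mol less 2.9 kcal/mol gives -13.7 kcal/mol, against -12.5 kcal/mol at B3LYP-D3(BJ)/def2-SVP; 1.2 kcal/mol apart, inside the margin.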